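Let us start, as always, with what is drawn. The reactant is `C[CH:5](C)[N:3]([NH-:1])[CH:8]=[NH2+]`. Look at N3, the nitrogen in the middle. It carries three things: the isopropyl carbon C5, which bears two methyl groups and a hydrogen; the nitrogen N1, which is drawn with one hydrogen and a negative formal charge; and the carbon C8, which is drawn with a double bond to a terminal nitrogen that holds two hydrogens and the positive formal charge. The molecule as a whole is neutral, with the two formal charges sitting on the two outer nitrogens.

Now the product, `[H]/[N:1]=[N:3]\[CH:8](N)[CH:5](C)C`. What has moved? The isopropyl group. C5 was attached to N3 and is now attached to C8, the neighbour of N3. So the bond C5-N3 breaks and the bond C8-C5 forms. The formal charges are gone in the drawing. N3-N1 rises to a double bond, and the terminal nitrogen on C8 is now drawn as a plain amino group. C8 stays attached to N3 throughout.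

Which atoms take part directly? C5, N3 and C8. At the transition state the reacting atoms form a ring of three atoms, with C5 passing from one end of the bond between N3 and C8 to the other.

That leaves you with three questions. Where on the path does the transition state lie? How high is it? And do the breaking of the old bond and the making of the new one go side by side, or one after the other?

Two conventions are needed for the walk along the path. For the energies, barriers are counted from the minimum at the reactant end of the path; unless something else is named they are given in electronic energy, in the gas phase, at B3LYP-D3(BJ)/def2-SVP. For the bonds, bond orders are Wiberg bond orders in the IAO basis.

Go to the top of the path and look at the isopropyl carbon, and at how it is held by each of its two partners: at 50% of the stretch of the path in which the bonds change the electronic energy at B3LYP-D3(BJ)/def2-SVP in the gas phase is 41.9 kcal/mol above the minimum at the reactant end of the path, with C8-C5 at 2.49 Å (bond order 0.23), C5-N3 at 2.27 Å (0.21). How high is that as a barrier? For the level of the geometry the answer is a barrier of 41.9 kcal/mol in electronic energy above the minimum at the reactant end of the path at B3LYP-D3(BJ)/def2-SVP in the gas phase. A second level on the same geometry yields a barrier of 47.9 kcal/mol in electronic energy above the minimum at the reactant end of the path at ωB97M-V/def2-TZVP//B3LYP-D3(BJ)/def2-SVP in the gas phase.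

Next, the question of sequence. You have two bonds to one migrating carbon, and you want to know how their changes are arranged. The calculation finds that along the path C8-C5 lags behind C5-N3.

Finally, move on to the product end of the stretch. What is there to look at? The same two distances from C5, one to the nitrogen it has left and one to the carbon it has joined, along with the energy that remains: at 99% of the stretch of the path in which the bonds change the electronic energy at B3LYP-D3(BJ)/def2-SVP in the gas phase is 12.1 kcal/mol above the minimum at the reactant end of the path, with C8-C5 at 1.69 Å (bond order 0.87), C5-N3 at 2.36 Å (0.02).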